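In `C[CH2:6][C:1]Cl>>C/[CH:6]=[CH:1]/Cl`, the bond H6-C1 has to form and the bond H6-C6 has to break. The skeleton is a three-carbon chain with a chlorine on its end carbon, and nothing comes in from outside: one molecule on the left, one on the right. On the left C1 has only two neighbours, C6 and the chlorine. On the right C1 also holds the former H6, and C6-C1 rises to a double bond. The step drawn here, read from left to right, is a 1,2-shift of hydrogen in a singlet carbene.

Reading this as someone who makes molecules, I want to know what moving that one hydrogen costs, and any such price belongs to a level of theory. The saddle point and the minima on both sides were optimised at B3LYP-D3(BJ)/def2-SVP, and every other level named below is a single point on those geometries. How high is the barrier at that level? What does each of the other levels give on the same structures, and what reaction energy goes with each? I take them family by family, one basis set after the other.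

What follows is electronic energy at B3LYP-D3(BJ)/def2-SVP in the gas phase wherever nothing else is named, with each barrier counted from the reactant at its lowest located minimum. Getting H6 across to C1 means a barrier of 10.0 kcal/mol in electronic energy above the reactant at its lowest located minimum at B3LYP-D3(BJ)/def2-SVP in the gas phase. The step as drawn comes with a -60.9 kcal/mol reaction energy in electronic energy between the separate, relaxed molecules of the two sides at B3LYP-D3(BJ)/def2-SVP in the gas phase.

Now the other basis set of this family. The single point carries a barrier of 11.0 kcal/mol in electronic energy above the reactant at its lowest located minimum at B3LYP-D3(BJ)/6-31G(d)//B3LYP-D3(BJ)/def2-SVP in the gas phase. Beside it stands a -61.2 kcal/mol reaction energy in electronic energy between the separate, relaxed molecules of the two sides at B3LYP-D3(BJ)/6-31G(d)//B3LYP-D3(BJ)/def2-SVP in the gas phase.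

A second family comes next, and its opening single point yields a barrier of 9.4 kcal/mol in electronic energy above the reactant at its lowest located minimum at M06-2X/6-31G(d)//B3LYP-D3(BJ)/def2-SVP in the gas phase. The two sides are then separated by a -62.2 kcal/mol reaction energy in electronic energy between the separate, relaxed molecules of the two sides at M06-2X/6-31G(d)//B3LYP-D3(BJ)/def2-SVP in the gas phase. Going from B3LYP-D3(BJ)/def2-SVP to M06-2X/6-31G(d)//B3LYP-D3(BJ)/def2-SVP, in electronic energy in the gas phase, moves the barrier, counted from the reactant at its lowest located minimum, by 0.6 kcal/mol, which counts as about the same. The other basis set of that family brings a barrier of 7.7 kcal/mol in electronic energy above the reactant at its lowest located minimum at M06-2X/6-311+G(d,p)//B3LYP-D3(BJ)/def2-SVP in the gas phase. With it goes a -60.9 kcal/mol reaction energy in electronic energy between the separate, relaxed molecules of the two sides at M06-2X/6-311+G(d,p)//B3LYP-D3(BJ)/def2-SVP in the gas phase. Going from B3LYP-D3(BJ)/def2-SVP to M06-2X/6-311+G(d,p)//B3LYP-D3(BJ)/def2-SVP, in electronic energy in the gas phase, lowers the barrier, counted from the reactant at its lowest located minimum, by 2.3 kcal/mol.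

The third family opens with a barrier of 8.1 kcal/mol in electronic energy above the reactant at its lowest located minimum at PBE0-D3(BJ)/def2-SVP//B3LYP-D3(BJ)/def2-SVP in the gas phase. Its companion figure is a -62.1 kcal/mol reaction energy in electronic energy between the separate, relaxed molecules of the two sides at PBE0-D3(BJ)/def2-SVP//B3LYP-D3(BJ)/def2-SVP in the gas phase. Going from B3LYP-D3(BJ)/def2-SVP to PBE0-D3(BJ)/def2-SVP//B3LYP-D3(BJ)/def2-SVP, in electronic energy in the gas phase, lowers the barrier, counted from the reactant at its lowest located minimum, by 1.9 kcal/mol. The remaining single point gives a barrier of 7.7 kcal/mol in electronic energy above the reactant at its lowest located minimum at PBE0-D3(BJ)/def2-TZVP//B3LYP-D3(BJ)/def2-SVP in the gas phase. For the two sides it has a -60.7 kcal/mol reaction energy in electronic energy between the separate, relaxed molecules of the two sides at PBE0-D3(BJ)/def2-TZVP//B3LYP-D3(BJ)/def2-SVP in the gas phase. Going from B3LYP-D3(BJ)/def2-SVP to PBE0-D3(BJ)/def2-TZVP//B3LYP-D3(BJ)/def2-SVP, in electronic energy in the gas phase, lowers the barrier, counted from the reactant at its lowest located minimum, by 2.3 kcal/mol.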